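On the left of `C[C:2](O)(/[N:9]=[CH:3]\N)[NH2:6]>>C/[C:2](O)=[N:9]/[CH:3](N)[NH2:6]`, C2 carries a methyl group, a hydroxyl group and the amino nitrogen N6, and its fourth bond is a single bond to N9. N9 is joined to C3 by a double bond, and C3 carries one hydrogen and an amino group of its own. What changes in this step is this: a carbon-nitrogen bond forms, a carbon-nitrogen bond breaks, a carbon-nitrogen single bond becomes a double bond and a carbon-nitrogen double bond becomes a single bond; the class of this step holds steps that start from one molecule, taken from a public data set and computed anew, that share one pattern of such changes with it. The class takes in which changing bonds share an atom and leaves out all else in a structure; in size the members go up to 10 non-hydrogen atoms. The molecule is an open chain as drawn. Each amino nitrogen carries two hydrogens; C2 and N9 carry none. N6 is the group that changes carbon: it sits on C2 on the left and on C3 on the right, a shift across N9. The new bond N6-C3 forms and C2-N6 breaks. In the same step C3-N9 drops to a single bond and C2-N9 rises to a double bond. At the saddle point the reacting atoms C2, N6, C3 and N9 form a ring of four atoms. In the product C3 bears two amino groups and one hydrogen, and N9 is the one nitrogen on C2. Barriers from the minimum at the reactant end of the path, in electronic energy, in the gas phase, on geometries optimised at B3LYP-D3(BJ)/def2-SVP. Between B3LYP-D3(BJ)/def2-SVP and ωB97M-V/def2-TZVP this step's barrier moves by -1.8 kcal/mol: from 63.3 kcal/mol to 61.5 kcal/mol. In its class, 116 steps computed alike, the same change comes to -1.3 kcal/mol in the median and to between -3.4 kcal/mol and +0.4 kcal/mol in eight of ten: this step lies inside that span. A median move of -1.3 kcal/mol is less than the scatter around it: the allowance counts for more than the median; what carries over to a next step computed alike is the barrier at B3LYP-D3(BJ)/def2-SVP plus the class's median, with an allowance of 2.1 kcal/mol, as an estimate of the barrier at ωB97M-V/def2-TZVP: of the steps counted, eight of ten or more bear that out. With nothing added this step's barriers at B3LYP-D3(BJ)/def2-SVP and at ωB97M-V/def2-TZVP lie 1.8 kcal/mol apart; the class's median added gives a sum of 62.0 kcal/mol, 0.5 kcal/mol away: within the allowance. The 116 steps counted include this step.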